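`CCOC(=O)/[CH:1]=[CH:2]/[C:9](C)(C)[O:6][C:7]#[N:8]`

The ester group sits directly on C1, one end of the alkene. C2, the other alkene carbon, is joined to C9, which carries two methyl groups and O6. O6 in turn bears the cyano group, made up of C7 and N8. As drawn, the reaction is `CCOC(=O)/[CH:1]=[CH:2]/[C:9](C)(C)[O:6][C:7]#[N:8]>>CCOC(=O)[C@@H:1]([CH:2]=[C:9](C)C)[N:8]=[C:7]=[O:6]`.

N8-C1 forms and O6-C9 breaks. C2-C1 drops to a single bond and C7-N8 to a double bond, while C9-C2 and C7-O6 each rise to a double bond. The reacting atoms C1, C2, C9, O6, C7 and N8 form a ring of six atoms at the transition state. There the ester carbonyl is s-cis to the reacting alkene: the oxygen of the non-reacting carbonyl group on C1 lies on the same side of its bond to C1 as the double bond C2-C1.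

As drawn, from left to right, this step is a [3,3]-sigmatropic rearrangement of an allylic cyanate or thiocyanate to an isocyanate or isothiocyanate.

The forecaster expected one concerted event through one transition state and no intermediate. It reasoned that the carbon-oxygen bond on tertiary C9 should loosen easily. It argued that the ester on C1 would make that carbon less willing to take the new bond early. So the forecaster expected O6-C9 to change before N8-C1. The forecaster reasoned that the transition state should lie near the middle of the path because both bonds would be partly changed there and the isocyanate would be strongly favoured. It judged that the tertiary carbon would lower the barrier and that the ester on C1 would raise it slightly.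

Now to the calculation. The setting, unless another is named: electronic energy, B3LYP-D3(BJ)/def2-SVP, the gas phase, with a barrier measured from the minimum at the reactant end of the path. The bond orders are of Wiberg's kind, in the IAO basis.

Take O6-C9 and N8-C1 along the path. The point at 25% of the stretch of the path in which the bonds change has an electronic energy at B3LYP-D3(BJ)/def2-SVP in the gas phase of 10.9 kcal/mol above the minimum at the reactant end of the path, with 2.59 Å for N8-C1 (bond order 0.10), 2.00 Å for O6-C9 (0.36).

How high is the climb? The calculation gives a 17.9 kcal/mol barrier above the minimum at the reactant end of the path, in electronic energy at ωB97M-V/def2-TZVP//B3LYP-D3(BJ)/def2-SVP in the gas phase. The path itself comes out at an 11.2 kcal/mol barrier above the minimum at the reactant end of the path, in electronic energy at B3LYP-D3(BJ)/def2-SVP in the gas phase. The blind forecast of 22.0 kcal/mol for the barrier in electronic energy above the minimum at the reactant end of the path at B3LYP-D3(BJ)/def2-SVP in the gas phase lies 10.8 kcal/mol over the calculated value.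

Where does the transition state lie? The blind forecast that the transition state would be central holds: early or late is judged here by the bond orders: on average the two forming and breaking bonds have come 40% of their way at the transition state (early under 40%, late over 60%), which makes it central; the place on the way, in per cent of the stretch, is a second measure.

Do O6-C9 and N8-C1 change together or one after the other? The blind forecast that O6-C9 would change before N8-C1 along the path holds: along the path O6-C9 changes before N8-C1. O6-C9 reaches half of its change at 22% of the stretch of the path in which the bonds change, and N8-C1 reaches half of its change at 63% of that stretch. The blind forecast that the path would run in one stage holds: the path runs in one stage.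

Back to N8-C1 and O6-C9 on the way down. The point at 51% of the stretch of the path in which the bonds change has an electronic energy at B3LYP-D3(BJ)/def2-SVP in the gas phase of 8.7 kcal/mol above the minimum at the reactant end of the path, with 2.19 Å for N8-C1 (bond order 0.33), 2.40 Å for O6-C9 (0.11).

The point at 51% of that stretch is not the path's end: its energy stands 35.2 kcal/mol above the minimum at the product end of the path. Overall, the step has a -26.5 kcal/mol reaction energy between the minima at the two ends of the path, in electronic energy at B3LYP-D3(BJ)/def2-SVP in the gas phase.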